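Study note to self, one step to keep: `s1c2nc(cc(C(F)(F)F)c2c(c1C(=O)N)/[NH+:1]=[C:6](\C)c1ccc(cc1)F)C1CC1.[cH:2]1cc[nH:3][c:4]1C.c1cccc(c1)OP([O-])(Oc1ccccc1)=O>>s1c(C(=O)N)c([NH:1][C@:6](c2ccc(cc2)F)([C@H:2]2[C:4](=[NH+:3]C=C2)C)C)c2c1nc(C1CC1)cc2C(F)(F)F.c1c(OP(Oc2ccccc2)(=O)[O-])cccc1`.

Seeing these structures, the forecaster thought that the pyrrole ring would attack the iminium carbon C6 through C2. The drawing shows an addition of an indole or pyrrole to an iminium ion, with a phosphate beside both.

What the drawing itself shows: N1 and C6 share the double bond of the cation, and C6 carries a methyl group and a fluorophenyl ring. In the pyrrole ring, C4 bears the methyl group, with C2 and N3 as its ring neighbours. The diphenyl phosphate stands unchanged on both sides. In the product C6-C2 is the new bond, C6-N1 becomes single, C2-C4 becomes a single bond and C4-N3 becomes double. The positive charge sits on N3 there, and N1 carries no formal charge.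

The forecaster reasoned that the electron-poor thienopyridine on N1 would activate C6. It reasoned that the phosphate would partly quench the iminium charge and give a well-stabilised ion pair. Methyl and fluoroaryl groups on C6 should make approach difficult, and the forecaster expected conjugation with the aryl ring to be given up on pyramidalisation. The forecaster thought that the methyl group on C4 would help stabilise the developing charge at C4 and N3. It reasoned that C2 would be less nucleophilic than a ring carbon next to nitrogen, and that dearomatisation would bring no immediate recovery. The forecaster expected the step to be uphill or close to neutral, and that should place the transition state on the later side. The phosphate should ease the barrier by stabilising the developing pyrrolium charge at N3. The forming C6-C2 bond should be fairly advanced at the saddle point but clearly stretched, since the quaternary centre at C6 should oppose a much shorter contact.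

Now the calculation. Both energies and geometries stem from OrbMol v2, a neural network potential. For the energies, barriers count from the reactant-side minimum, as gas-phase electronic energy, except where stated; in that minimum the molecules lie together as a single complex.

The computation finds a barrier that comes to 31.6 kcal/mol. The blind forecast of 15.0 kcal/mol for the barrier proved 16.6 kcal/mol too low. Next comes a reaction energy of 24.4 kcal/mol from one end of the path to the other, with the products still together as an ion pair. The path began from a single starting conformer.

Now the bonds. Wiberg bond orders were taken from GFN2-xTB. The saddle point carries C6-C2 with a bond order of 0.51 at the saddle, beside C6-N1 with a bond order of 1.20. In the ring it has C2-C4 with a bond order of 1.19 and C4-N3 with a bond order of 1.45.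

For the length of the new bond, the optimised structures give C6-C2 measuring 1.58 Å at the end of the path and C6-C2 at 1.94 Å at the transition state. The forecast of 2.05 Å for C6-C2 proved 0.11 Å too long. The potential mimics ωB97M-V/def2-TZVPD. To agree with DFT on like steps, the energy of the saddle point was raised by four tenths of a kcal/mol.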